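In the reactant of `CC(C)(C)[C:8]1=[CH:1][CH2:7][S:9][CH:3]=[CH:2]1>>CC(C)(C)/[C:8]([CH:1]=[CH2:7])=[CH:2]/[CH:3]=[S:9]`, a tert-butyl group sits on C8, the one ring carbon that carries no hydrogen. The step drawn here, read from left to right, is a six-electron ring opening of a 2H-thiopyran, in which the bond from sulfur to the saturated ring carbon breaks, to an open-chain thiocarbonyl compound with a cis middle double bond. The six-membered ring contains sulfur S9 between C7 and C3, and its two drawn carbon-carbon double bonds are C1-C8 and C2-C3. C7 is a methylene carbon bonded to S9 and C1, while C1, C2 and C3 each carry one hydrogen. S9 has no substituent beyond its two ring neighbours. When S9-C7 breaks, the ring opens. C7-C1 rises to a double bond and C1-C8 drops to a single bond, which leaves C7 as the methylene end of a vinyl group on C8. C8-C2 rises to a double bond and C2-C3 drops to a single bond. S9-C3 rises to a double bond, and S9 ends as a terminal sulfur bonded to C3 alone. Counted from the reactant at its lowest located minimum: electronic energies, gas phase, geometries from B3LYP-D3(BJ)/def2-SVP throughout. At M06-2X/def2-TZVP this step's barrier is 31.4 kcal/mol, at ωB97M-V/def2-TZVP 32.2 kcal/mol: a move by +0.8 kcal/mol. Its class, 290 steps computed alike, has a median of +1.2 kcal/mol for that change, with eight of ten from +0.8 kcal/mol to +1.4 kcal/mol: this step lies at the lower edge of that span. For a next step computed alike, put the ωB97M-V/def2-TZVP barrier at the M06-2X/def2-TZVP barrier plus the class's median, allowance 0.4 kcal/mol: of the steps counted, eight of ten or more bear that out. The bare distance between this step's two barriers is 0.8 kcal/mol; the median puts the sum at 32.6 kcal/mol, a distance of 0.4 kcal/mol: within the allowance. This step belongs to the 290 steps counted.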